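The starting molecule is `C[C:5]([NH2:1])([NH:4][C:6](=O)[OH:7])[CH3:2]`, or without labels `CC(C)(N)NC(=O)O`. As drawn, the central carbon C5 carries four groups: an unlabelled methyl group, the methyl carbon C2, the amino nitrogen N1 and the nitrogen N4. N4 is bonded in turn to C6, the carbonyl carbon of a carbamic acid group. C6 bears a carbonyl oxygen and the hydroxyl oxygen O7. The drawing has no ring and no formal charge.

One atom, one label, from the first structure to the last: that is our bookkeeping. Among like atoms of a molecule the calculations do not say which one carries a label on. From the first structure to the last, by the labels: C2-C6, C6-N1 and O7-C5 are there at the end and were not at the start; C5-C2, N4-C6, C6-O7 and C5-N1 were there at the start and are not at the end.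

That leaves a bench chemist with plain questions. Which of these changes belongs to which step? What molecules stand on the side between the two steps? How high is each barrier, and where is the highest point of the chain?

Take the first step by itself. In step 1 C2-C6 forms and C5-C2 and N4-C6 break. Set the two drawings side by side. In the reactant C2 is bonded to C5, and C6 is bonded to N4. In the products C2 is bonded to C6, and N4 and C6 belong to different molecules. At the saddle point the reacting atoms C2, C5, N4 and C6 form a ring of four atoms. One molecule has become two: `[H]/[N:4]=[C:5](\C)[NH2:1]`, plainly `[H]/N=C(\C)N`, and `O=[C:6]([OH:7])[CH3:2]`, plainly `CC(=O)O`. The nitrogen-bearing product is acetamidine. Its carbon C5 holds the unlabelled methyl group and the amino nitrogen N1. C5-N4 rises to a double bond in the drawing. N4 carries one hydrogen in both drawings, so no hydrogen has to change place. The other product is acetic acid, in which C6 holds its carbonyl oxygen, the hydroxyl oxygen O7 and the methyl carbon C2.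

How high is the barrier for handing a methyl group from one carbon to another in this manner?

At B3LYP-D3/TZVP in the gas phase, all energies are electronic energies, without zero-point or thermal corrections; a barrier counts from the side before its step, each molecule optimised on its own. A trained classifier tied each saddle point to its reaction in the RGD1 data set, which reports no path followed from any of them at a DFT level; the energies, at B3LYP-D3/TZVP, are the set's own; bond orders and charges are ours, at B3LYP-D3(BJ)/def2-SVP on its geometries.

The calculation finds a barrier of 83.3 kcal/mol for step 1. Beside it stand a reaction energy of 21.1 kcal/mol for step 1 and a reverse barrier of 62.2 kcal/mol for step 1.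

What does the four-atom ring look like at the saddle point, and how far has each of its bonds come? One convention is needed here: bond orders are Wiberg bond orders in the IAO basis and charges are IAO charges, at B3LYP-D3(BJ)/def2-SVP on the data set's geometries. The optimised geometry has lengths of 2.17 Å for C2-C6 and 2.45 Å for C5-C2 and 1.47 Å for N4-C6 at the saddle point of step 1. The bond orders that go with these lengths are a bond order of 0.38 for C2-C6, a bond order of 0.21 for C5-C2 and a bond order of 0.87 for N4-C6. The remaining bond of the ring shows a bond order of 1.14 for C5-N4.

Now the second step. Its reactants are the two molecules just drawn, `[H]/[N:4]=[C:5](\C)[NH2:1]` and `[CH3:2][C:6](=O)[OH:7]`. In step 2 C6-N1 and O7-C5 form and C6-O7 and C5-N1 break. By the labels, N1 is the amino nitrogen on C5 of the amidine, and O7 is the hydroxyl oxygen on C6 of the acid. In the reactants each of these two carbons holds its own group. In the products the groups have changed carbons: the amino nitrogen N1 is bonded to C6, and the hydroxyl oxygen O7 is bonded to C5. At the saddle point the reacting atoms C6, N1, C5 and O7 form a ring of four atoms. Two molecules stand on each side of this step. The products are `O=[C:6]([NH2:1])[CH3:2]`, plainly `CC(N)=O`, and `[H]/[N:4]=[C:5](\C)[OH:7]`, plainly `[H]/N=C(\C)O`. The former is acetamide, with the methyl carbon C2 and the carbonyl oxygen on C6. The latter has C5 with its methyl group, its double bond to N4 and the hydroxyl oxygen O7. The hydrogen counts on N1 and O7 are unchanged between the drawings.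

What does this swap cost? The computed result is a barrier of 53.8 kcal/mol for step 2. With it come a reaction energy of -6.7 kcal/mol for step 2 and a reverse barrier of 60.5 kcal/mol for step 2. How do the four ring bonds stand at this saddle point? The geometry shows lengths of 1.55 Å for C6-N1 and 1.76 Å for O7-C5 and 2.10 Å for C6-O7 and 1.56 Å for C5-N1 at the saddle point of step 2. For the two forming bonds there are a bond order of 0.80 for C6-N1 and a bond order of 0.49 for O7-C5. For the two breaking bonds there are a bond order of 0.23 for C6-O7 and a bond order of 0.79 for C5-N1.

With the last side drawn, the energies of the chain can be laid on one scale.

The data set computed each step by itself, as a separate entry. Laying them end to end is our doing: one entry's product side is the next entry's reactant side, and its energies in the two entries agree within 0.05 kcal/mol. Nothing in the numbers says that a molecule would take this road.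

One group of numbers tells where the last side and the second saddle point stand on that scale. The end of this chain lies 14.4 kcal/mol above the starting molecule. The products of step 1 lie 21.1 kcal/mol above the starting molecule; step 2's barrier is 53.8 kcal/mol; so its saddle point lies 74.9 kcal/mol above the starting molecule.

The other group is about the top of the profile. The saddle point of step 1, 83.3 kcal/mol above the starting molecule, is the highest point of this chain. Step 1 has the largest barrier, 83.3 kcal/mol, which is also the largest rise to any later saddle point: judged by electronic energy, it is the slowest step of this chain.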